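The bonds that have to be made and broken carry their atom labels in this drawing: `C=CC(=O)OC[CH:2]=[CH2:7].C[C:1](=[O:5])[O:9][OH:6]>>C=CC(=O)OC[C@@H:2]1[CH2:7][O:6]1.C[C:1]([OH:5])=[O:9]`. The step drawn here, read from left to right, is an epoxidation of an alkene by a peracid (the Prilezhaev reaction).

To be made are C7-O6, C2-O6 and H6-O5; to be broken are O6-H6 and O6-O9. The alkene partner is `[CH2:7]=[CH:2]COC(=O)C=C`, an ester of acrylic acid and allyl alcohol. It has two carbon-carbon double bonds, and the labels stand on the allyl one, C7-C2. C7 is the methylene end of that double bond and bears two hydrogens. C2 bears one hydrogen and the methylene group that links it to the ester oxygen. The acrylic double bond carries no labels and is drawn unchanged on the product side, as is the ester group.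

The oxidant is peracetic acid, `C[C:1](=[O:5])[O:9][OH:6]`. Its C1 bears a methyl group, the carbonyl oxygen O5 and the chain oxygen O9. O9 is joined to O6, and O6 bears H6, the one hydrogen on oxygen in this molecule.

O6 is the atom that changes partners: the O6-O9 bond breaks, the O6-H6 bond breaks, and O6 forms new bonds to C7 and C2. H6 forms its new bond to O5. C7-C2 drops to a single bond. On the acid side, C1-O5 drops to a single bond and O9-C1 rises to a double bond.

New in `C=CC(=O)OC[C@@H:2]1[CH2:7][O:6]1` is the three-membered ring of C2, C7 and O6, with the ester side chain on C2. The other product is acetic acid, `C[C:1](=[O:9])[OH:5]`, with O5 as its hydroxyl oxygen and O9 as its carbonyl oxygen.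

Counted from the separated molecules; in this class two molecules meet at the saddle point; all at B3LYP-D3(BJ)/def2-SVP, geometries and harmonic frequencies too, as ideal gases at 298.15 K and 1 atm each. The Gibbs free energy of activation is the electronic barrier plus the changes in zero-point energy and thermal enthalpy, plus the entropy term, which is minus the temperature times the change in entropy. In electronic energy 11.8 kcal/mol, in free energy 24.2 kcal/mol: this reaction's correction comes to +12.4 kcal/mol. Two molecules become one unit at the saddle point, so free motion turns into vibration: the entropy term alone comes to +12.8 kcal/mol. 177 reactions of the class are counted: their median correction is +10.8 kcal/mol, and four of five run from +10.2 kcal/mol to +11.8 kcal/mol; here it lies over that range. Among these reactions a correction of +10.8 kcal/mol brought the electronic barrier to the one in free energy, within a margin of 1.0 kcal/mol, in at least four cases in five. Here: 22.6 kcal/mol by the sum, 24.2 kcal/mol by the calculation: 1.6 kcal/mol apart, outside the margin. B3LYP-D3(BJ)/def2-SVP puts this step's electronic barrier too low. On the same geometries ωB97M-V/def2-TZVP gives this step an electronic barrier of 24.8 kcal/mol, though it may overshoot there.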